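The forecaster pictured the bicyclic cage with its two azo bridges. The step as drawn is `CC(=O)N(C)[C@]1(C)C[C@@H:4]2[N:9]=[N:6][C@@:5]1(C)[N:3]=[N:8]2>>CC(=O)N(C)[C@]1(C)C[CH:4]=[N:9][N:6]=[C:5]1C.[N:8]#[N:3]`. The step drawn here, read from left to right, is a retro-Diels-Alder loss of dinitrogen from the bicyclic adduct of an azine and an alkene.

Which atoms are joined to which? C5 and C4 are the two bridgeheads of the cage. Three bridges link them: N3 and N8 form one, N6 and N9 form a second, and a quaternary carbon and a methylene group form the third. C5 carries a methyl group and C4 carries a hydrogen. The quaternary carbon next to C5 carries a methyl group and the nitrogen of an acetamide group, and that nitrogen bears a methyl group of its own. The ring that stays has six atoms: C4, N9, N6, C5, the quaternary carbon and the methylene carbon.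

Which bonds have to change? Two bonds break, C5-N3 and N8-C4, and N3 and N8 leave as dinitrogen, with N3-N8 rising to a triple bond. In the ring that stays, C5-N6 rises to a double bond, C4-N9 rises to a double bond, and N9-N6 drops to a single bond.

How hard should this be, and what should the saddle point look like? The forecaster reasoned that the stability of dinitrogen would make the step strongly exergonic. It concluded that the transition state should come early. The forecaster expected the conjugation of the product ring to keep the barrier low. The forecaster reasoned that C5 with its methyl group would carry partial positive character better than C4. It expected C5-N3 to be the longer breaking bond at the transition state. It expected N8-C4 on the secondary carbon to be stretched a little less.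

How high is the barrier? To set the frame, unless something else is named, an energy here is a free energy (harmonic, 1 M) at ωB97M-V/def2-TZVP on geometries from B3LYP-D3(BJ)/def2-SVP in the gas phase, and a barrier is counted from the reactant at its lowest located minimum. Between the two sides of the step the calculation has a -53.3 kcal/mol reaction energy in free energy (harmonic, 1 M) between the separate, relaxed molecules of the two sides at ωB97M-V/def2-TZVP//B3LYP-D3(BJ)/def2-SVP in the gas phase. For the climb itself, on the geometries optimised at B3LYP-D3(BJ)/def2-SVP, the saddle point's and those of the minima on both sides, the barrier in free energy (harmonic, 1 M) above the reactant at its lowest located minimum in the gas phase comes to 6.8 kcal/mol at B3LYP-D3(BJ)/def2-SVP, 9.2 kcal/mol at M06-2X/6-31G(d), 10.3 kcal/mol at PBE0-D3(BJ)/def2-SVP, 9.3 kcal/mol at PBE0-D3(BJ)/def2-TZVP and 9.4 kcal/mol at ωB97M-V/def2-TZVP. The blind forecast of 22.0 kcal/mol for the barrier in free energy (harmonic, 1 M) above the reactant at its lowest located minimum at ωB97M-V/def2-TZVP//B3LYP-D3(BJ)/def2-SVP in the gas phase was 12.6 kcal/mol too high.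

Does a continuum medium move that climb? For acetonitrile, going from the gas phase to the SMD (solvation model based on density) continuum model of acetonitrile at B3LYP-D3(BJ)/def2-SVP, in electronic energy, moves the barrier, counted from the reactant at its lowest located minimum, by 0.5 kcal/mol, which counts as about the same. For toluene, going from the gas phase to the SMD (solvation model based on density) continuum model of toluene at B3LYP-D3(BJ)/def2-SVP, in electronic energy, moves the barrier, counted from the reactant at its lowest located minimum, by 0.3 kcal/mol, which counts as about the same.

How long are the breaking bonds at the saddle point? The calculation places C5-N3 at 1.50 Å at the reactant end of the path and C5-N3 at 1.86 Å at the transition state. The forecast of 2.05 Å for C5-N3 was 0.19 Å too long. The optimised structures have N8-C4 at 1.47 Å at the reactant end of the path and N8-C4 at 1.78 Å at the transition state. The forecast of 1.95 Å for N8-C4 was 0.17 Å too long.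

What motion carries the molecule over the saddle point? The saddle point has a single imaginary frequency of 514i cm-1. Within that mode, C5-N3 makes up 45% of the stretching of the two breaking bonds in the imaginary mode, and N8-C4 makes up 55% of the stretching of the two breaking bonds in the imaginary mode.

How far have the bonds come at that point? The bond orders are of Wiberg's kind, in the IAO basis and the charges are IAO charges, at B3LYP-D3(BJ)/def2-SVP. The two breaking bonds show a C5-N3 bond order of 0.53 at the transition state and an N8-C4 bond order of 0.59. In the ring that stays there are a C5-N6 bond order of 1.27, a C4-N9 bond order of 1.26 and an N9-N6 bond order of 1.54. The departing nitrogen pair has an N3-N8 bond order of 2.35. C5-N3 has made 44% of its change in bond order, and N8-C4 has made 39% of its change in bond order. On average the two breaking bonds stand at 42% of their change in bond order. At the transition state, C5-N3 and N8-C4 are about equally far along. Along the path the bonds change in one stage.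

Where, then, does the saddle point stand on the path? The blind forecast that the transition state would be early does not hold: this is a central transition state.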